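`CCC[C:8]#[N+:9][S-:4].C/[CH:1]=[CH:3]\C=O`

Put a 2-fluorophenyl ring on C8 where a propyl chain stood, and what happens to the barrier for adding this sulfur-ended unit across a carbon-carbon double bond?

The propyl partner is `CCCC#[N+][S-]` and the 2-fluorophenyl partner is `Fc1ccccc1C#[N+][S-]`; both meet the same unsaturated aldehyde, `C/C=C\C=O`. For the propyl member the reaction is drawn as `CCC[C:8]#[N+:9][S-:4].C/[CH:1]=[CH:3]\C=O>>CCC[C:8]1=[N:9][S:4][C@@H:1](C)[C@H:3]1C=O`, and for the 2-fluorophenyl member as `Fc1ccccc1[C:8]#[N+:9][S-:4].C/[CH:1]=[CH:3]\C=O>>C[C@@H:1]1[S:4][N:9]=[C:8](c2ccccc2F)[C@@H:3]1C=O`. Read off the structures, two bonds form: C8-C3 and S4-C1. C3-C1 drops to a single bond, C8-N9 drops from a triple to a double bond, and the product is a five-membered ring holding C8, N9, S4, C1 and C3. The group that was swapped sits directly on C8, an atom that takes on a new bond in this step. Everything else in the two reactions is identical.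

The questions are plain. How far does the barrier move with that swap? At the transition state, does the new bond at C8 look any different from one member to the other, and does the bond at the sulfur end? What charge sits on the reacting atoms?

A word on the figures: barriers are counted from the separated molecules; unless something else is named they are given in electronic energy, in the gas phase, at ωB97M-V/def2-TZVP//B3LYP-D3(BJ)/def2-SVP. With the same aldehyde in both reactions, going from the 2-fluorophenyl member to the propyl member lowers the barrier in electronic energy above the separated molecules at ωB97M-V/def2-TZVP//B3LYP-D3(BJ)/def2-SVP in the gas phase by 2.3 kcal/mol, from 5.2 kcal/mol to 2.9 kcal/mol.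

Next, the structures at the top of the climb. For what comes now, bond orders are Wiberg bond orders in the IAO basis and charges are IAO charges, at B3LYP-D3(BJ)/def2-SVP. The transition state is early in both members. The swap sits at C8, and the bond to look at there is C8-C3; S4-C1 is the one to look at then, at the other end of the unit. What are their lengths, and what charge do C3 and C1 carry? The two members are about the same in the C8-C3 distance, the S4-C1 distance, the charge on C3 and the charge on C1, all at the transition state.

That puts the attention on the atoms of the unit itself. Take C8, which carries the changed group: the charge on C8 at the transition state of the propyl member, 0.16 e, is more positive than that at the transition state of the 2-fluorophenyl member, 0.13 e. At the sulfur end, the charge on S4 at the transition state of the 2-fluorophenyl member, 0.09 e, is more positive than that at the transition state of the propyl member, 0.05 e.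

Where each reaction ends comes next: the reaction energy in electronic energy between the separate, relaxed molecules of the two sides at ωB97M-V/def2-TZVP//B3LYP-D3(BJ)/def2-SVP in the gas phase for the propyl member, -46.5 kcal/mol, is higher than that for the 2-fluorophenyl member, -48.2 kcal/mol.

Which charge at the transition state goes along with the barrier in this pair?

In this pair the lower barrier in electronic energy above the separated molecules at ωB97M-V/def2-TZVP//B3LYP-D3(BJ)/def2-SVP in the gas phase goes with the less positive charge on S4 at the transition state.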